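Take the drawing, `CO[C@@H:7]1[CH:8]=[C:5](CC#N)[C:4]1=O>>CO/[CH:7]=[CH:8]/[C:5](CC#N)=[C:4]=O`, and read off the groups at the reacting atoms: C7 carries a methoxy group and a hydrogen, C8 carries a hydrogen, C5 carries a cyanomethyl group, and C4 carries the carbonyl oxygen.

As drawn, from left to right, this step is an electrocyclic ring opening of a cyclobutenone to a vinylketene.

What is the molecule on the left? You are looking at a ketone whose carbonyl carbon belongs to a four-membered ring of carbons, and that ring holds one carbon-carbon double bond. In the labels, C4 is bonded to C5 and C7, C5 is double-bonded to C8, and C8 is bonded to C7. C7 is a stereocentre on the left; on the right it is a doubly bonded carbon.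

And the molecule on the right? It is an open chain, with the methoxy group at one end on C7. C7 is double-bonded to C8, drawn trans, and C8 is singly bonded to C5. C5, C4 and the oxygen make up the ketene unit, with the cyanomethyl group on C5.

Which bonds change? C4-C7 breaks. No pair of atoms that stands apart in the reactant is bonded in the product. C4-C5 rises to a double bond, C8-C7 rises to a double bond, and C5-C8 drops to a single bond.

Each reaction energy is taken between the reactant and the product, each at its lowest located minimum; electronic energies in the gas phase are used throughout; both levels are run on one set of geometries, from B3LYP-D3(BJ)/def2-SVP.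

The reaction energy of this step is -5.3 kcal/mol at B3LYP-D3(BJ)/def2-SVP, -6.4 kcal/mol at B3LYP-D3(BJ)/def2-TZVP, a shift of -1.1 kcal/mol.

In this class, with 919 steps counted, the shift has its median at -1.8 kcal/mol; -2.9 kcal/mol to -0.7 kcal/mol holds eight of ten; this step, one of those counted, lies inside that span.

With a further step of this class in hand, take 1.8 kcal/mol off the value at B3LYP-D3(BJ)/def2-SVP, and the result estimates its reaction energy at B3LYP-D3(BJ)/def2-TZVP, usually to within 1.1 kcal/mol (how far the span above reaches from its median); that margin is on the change of level alone.

Applied to this step, the rule turns -5.3 kcal/mol into -7.1 kcal/mol (less 1.8 kcal/mol); at B3LYP-D3(BJ)/def2-TZVP the calculation gives -6.4 kcal/mol; 0.7 kcal/mol apart, inside the margin.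

How often such an estimate holds was counted on some computed cases of the class; for further cases it may hold less often.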